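I start with the drawing. The dipole `[CH:7]#[N+:1][CH2-:6]` is three atoms long: C7, a carbon with one hydrogen, then N1 with a formal positive charge, then C6, a methylene carbon with a formal negative charge. The alkene `[CH2:8]=[C:2](C)C(F)(F)F` has C2 carrying a methyl group and a trifluoromethyl group, and C8 as a plain methylene end. In the product `C[C@:2]1(C(F)(F)F)[CH:7]=[N:1][CH2:6][CH2:8]1` I see a five-membered ring. C7-C2 forms and C6-C8 forms. C2-C8 drops to a single bond, and C7-N1 drops from a triple to a double bond. C2 ends up with four carbon neighbours.

Now what one would expect without numbers. The forecaster reasoned, probably mistakenly, that the filled orbital of the dipole should sit mainly on C6, whereas the usual picture of this nitrile ylide puts the larger share on C7. It thought that the trifluoromethyl group would bring down the empty orbital of the alkene, and that this pairing should ease the climb. The forecaster argued that building the fully substituted carbon at C2 and bending the dipole would cost something in return. It reasoned that the dipole, lacking any conjugating substituent, should stay very reactive. For the overall energy, the forecaster thought that trading a high-energy dipole and one pi bond for two sigma bonds should release a great deal.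

I need a convention before any energy: what follows is electronic energy at ωB97M-V/def2-TZVP on geometries from B3LYP-D3(BJ)/def2-SVP in the gas phase wherever nothing else is named, with each barrier counted from the separated molecules. On that footing the saddle point stands at a barrier of 5.2 kcal/mol in electronic energy above the separated molecules at ωB97M-V/def2-TZVP//B3LYP-D3(BJ)/def2-SVP in the gas phase. On the height of the climb, the blind forecast of 9.0 kcal/mol for the barrier in electronic energy above the separated molecules at ωB97M-V/def2-TZVP//B3LYP-D3(BJ)/def2-SVP in the gas phase lies 3.8 kcal/mol over the calculated value. The two sides of the reaction are separated by a -76.9 kcal/mol reaction energy in electronic energy between the separate, relaxed molecules of the two sides at ωB97M-V/def2-TZVP//B3LYP-D3(BJ)/def2-SVP in the gas phase. The blind forecast of -55.0 kcal/mol for the reaction energy in electronic energy between the separate, relaxed molecules of the two sides at ωB97M-V/def2-TZVP//B3LYP-D3(BJ)/def2-SVP in the gas phase lies 21.9 kcal/mol over the calculated value.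

That was the bare electronic number. I walk through the kinds of energy next. Zero-point energy is the vibrational energy that a molecule keeps even in its lowest vibrational state. With it, going from electronic energy to electronic energy with zero-point energy at B3LYP-D3(BJ)/def2-SVP in the gas phase raises the barrier, counted from the separated molecules, by 1.3 kcal/mol. For the enthalpy, going from electronic energy to enthalpy at B3LYP-D3(BJ)/def2-SVP in the gas phase moves the barrier, counted from the separated molecules, by 0.6 kcal/mol, which counts as about the same. Then the free energy: I get a barrier of 18.4 kcal/mol in free energy (harmonic, 1 atm) above the separated molecules at ωB97M-V/def2-TZVP//B3LYP-D3(BJ)/def2-SVP in the gas phase. Treating the low modes differently, I arrive at a barrier of 18.7 kcal/mol in free energy (low modes after Grimme, 1 atm) above the separated molecules at ωB97M-V/def2-TZVP//B3LYP-D3(BJ)/def2-SVP in the gas phase. Changing the standard state, I note a barrier of 16.8 kcal/mol in free energy (low modes after Grimme, 1 M) above the separated molecules at ωB97M-V/def2-TZVP//B3LYP-D3(BJ)/def2-SVP in the gas phase.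

Now I keep the geometries and change the level: with the saddle point and the minima on both sides kept as optimised at B3LYP-D3(BJ)/def2-SVP, the barrier in electronic energy above the separated molecules in the gas phase comes to 2.5 kcal/mol at B3LYP-D3(BJ)/def2-SVP, 7.7 kcal/mol at B3LYP/6-31G(d), 3.3 kcal/mol at M06-2X/6-311+G(d,p), 6.9 kcal/mol at ωB97X-D/def2-TZVP and 5.2 kcal/mol at ωB97M-V/def2-TZVP. Against the geometry's own level I take the shifts one by one. To begin, in electronic energy in the gas phase, the change from B3LYP-D3(BJ)/def2-SVP to B3LYP/6-31G(d)//B3LYP-D3(BJ)/def2-SVP raises the barrier, counted from the separated molecules, by 5.2 kcal/mol. Next, in electronic energy in the gas phase, the change from B3LYP-D3(BJ)/def2-SVP to M06-2X/6-311+G(d,p)//B3LYP-D3(BJ)/def2-SVP moves the barrier, counted from the separated molecules, by 0.8 kcal/mol, which counts as about the same. Finally, in electronic energy in the gas phase, the change from B3LYP-D3(BJ)/def2-SVP to ωB97X-D/def2-TZVP//B3LYP-D3(BJ)/def2-SVP raises the barrier, counted from the separated molecules, by 4.4 kcal/mol.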